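`CO[B:9](OC)[CH2:7][C:2](C)=[O:5]`

I start with what sits where. B9 carries two methoxy groups and is bonded to the methylene carbon C7. Next to C7 stands C2, which bears a methyl group and the carbonyl oxygen O5. The reaction as drawn is `CO[B:9](OC)[CH2:7][C:2](C)=[O:5]>>CO[B:9](OC)[O:5][C:2](C)=[CH2:7]`.

The step drawn here, read from left to right, is a 1,3-shift of boron from carbon to oxygen in an alpha-boryl ketone.

I read the changes off the drawing. B9-O5 forms and B9-C7 breaks. C7-C2 rises to a double bond and C2-O5 drops to a single bond.

What should the climb cost? The forecaster pictured a concerted shift across B9, C7, C2 and O5. It reasoned that the methoxy lone pairs would feed the empty boron p orbital. The forecaster reasoned that the boron would then be a weaker Lewis acid, and that the carbonyl oxygen would bind it less readily. That should raise the barrier.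

And the energy balance? The forecaster argued that a stronger boron-oxygen bond would replace a boron-carbon bond. Trading a ketone for an enol-type double bond should pay back part of that gain. The methoxy donation should moderate it as well. The forecaster concluded that the bond-strength gain would exceed the ketone-enol penalty.

I fix my convention now. Barriers are counted from the reactant at its lowest located minimum; unless something else is named they are given in electronic energy, in the gas phase, at ωB97M-V/def2-TZVP//B3LYP-D3(BJ)/def2-SVP.

I take the bare electronic energy first. The calculation gives a barrier in electronic energy above the reactant at its lowest located minimum at ωB97M-V/def2-TZVP//B3LYP-D3(BJ)/def2-SVP in the gas phase that comes to 27.2 kcal/mol. The blind forecast of 24.0 kcal/mol for the barrier in electronic energy above the reactant at its lowest located minimum at ωB97M-V/def2-TZVP//B3LYP-D3(BJ)/def2-SVP in the gas phase lies 3.2 kcal/mol under the calculated value.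

I add the zero-point term next. With it, the step shows a barrier in electronic energy with zero-point energy above the reactant at its lowest located minimum at ωB97M-V/def2-TZVP//B3LYP-D3(BJ)/def2-SVP in the gas phase that comes to 25.3 kcal/mol.

The enthalpy of activation is the heat content of the saddle point minus that of the reactant, with vibrational, rotational and translational energy included. Here I find a barrier in enthalpy above the reactant at its lowest located minimum at ωB97M-V/def2-TZVP//B3LYP-D3(BJ)/def2-SVP in the gas phase that comes to 25.1 kcal/mol.

I move on to free energy, treated harmonically. The saddle point now has a barrier in free energy (harmonic, 1 atm) above the reactant at its lowest located minimum at ωB97M-V/def2-TZVP//B3LYP-D3(BJ)/def2-SVP in the gas phase that comes to 25.9 kcal/mol. Then I turn to the low modes. Their treatment after Grimme yields a barrier in free energy (low modes after Grimme, 1 atm) above the reactant at its lowest located minimum at ωB97M-V/def2-TZVP//B3LYP-D3(BJ)/def2-SVP in the gas phase that comes to 25.7 kcal/mol.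

The standard state is my last switch. The harmonic treatment gives a barrier in free energy (harmonic, 1 M) above the reactant at its lowest located minimum at ωB97M-V/def2-TZVP//B3LYP-D3(BJ)/def2-SVP in the gas phase that comes to 25.9 kcal/mol. The treatment after Grimme gives a barrier in free energy (low modes after Grimme, 1 M) above the reactant at its lowest located minimum at ωB97M-V/def2-TZVP//B3LYP-D3(BJ)/def2-SVP in the gas phase that comes to 25.7 kcal/mol.

Now I ask where the step leads. The path ends with a reaction energy of -10.3 kcal/mol in electronic energy between the minima at the two ends of the path at ωB97M-V/def2-TZVP//B3LYP-D3(BJ)/def2-SVP in the gas phase. The geometry level shows a reaction energy of -10.7 kcal/mol in electronic energy between the minima at the two ends of the path at B3LYP-D3(BJ)/def2-SVP in the gas phase. The separated molecules show a reaction energy of -10.2 kcal/mol in electronic energy between the separate, relaxed molecules of the two sides at ωB97M-V/def2-TZVP//B3LYP-D3(BJ)/def2-SVP in the gas phase. The blind forecast of -18.0 kcal/mol for the reaction energy in electronic energy between the separate, relaxed molecules of the two sides at ωB97M-V/def2-TZVP//B3LYP-D3(BJ)/def2-SVP in the gas phase lies 7.8 kcal/mol under the calculated value.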